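`C[CH:6](C)[S:5][S@@:3](c1cc(F)cc(F)c1)=[O:2]`

Before any number, I look at what hangs where. C6 is the middle carbon of an isopropyl group: it carries two methyl groups and H6, and it is joined to S5. S5 is joined to S3, and S3 carries O2 and a phenyl ring with two fluorines on it. So the hydrogen on C6 and the oxygen on S3 sit on the two ends of a short chain that runs through both sulfurs. Drawn out, the step is `C[CH:6](C)[S:5][S@@:3](c1cc(F)cc(F)c1)=[O:2]>>C[C:6](C)=[S:5].Fc1cc(F)cc([S:3][OH:2])c1`.

As drawn, from left to right, this step is a syn elimination of a thiosulfinate over five centres, giving a thiocarbonyl compound and a sulfenic acid.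

Reading across the arrow, the C6-H6 bond breaks, the S5-S3 bond breaks and the H6-O2 bond forms, in the same step. The S3-O2 bond drops to a single bond, and the C6-S5 bond rises to a double bond in the thiocarbonyl compound `C[C:6](C)=[S:5]`. On the other side stands the sulfenic acid `[OH:2][S:3]c1cc(F)cc(F)c1`, where S3 keeps its ring and O2 now carries the former H6.

A chemist deciding whether to heat this wants one figure, but three things need asking first. How high is the saddle point? From where is that height counted? And how much does the figure move when the method for the energy changes?

Unless the sentence names something else, read every energy as electronic energy at ωB97M-V/def2-TZVP on geometries from B3LYP-D3(BJ)/def2-SVP in the gas phase and every barrier as measured from the reactant at its lowest located minimum.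

The step carries a barrier of 29.7 kcal/mol at ωB97M-V/def2-TZVP//B3LYP-D3(BJ)/def2-SVP in the gas phase, in electronic energy, above the reactant at its lowest located minimum.

Only one molecule goes in, so the count starts on that molecule. The count from the path's own end gives a barrier of 29.7 kcal/mol at ωB97M-V/def2-TZVP//B3LYP-D3(BJ)/def2-SVP in the gas phase, in electronic energy, above the minimum at the reactant end of the path.

Now I hold the structures still and change only the method used for the energy. The barrier in electronic energy above the reactant at its lowest located minimum in the gas phase, always with the saddle point and the minima on both sides as optimised at B3LYP-D3(BJ)/def2-SVP, comes to 17.0 kcal/mol at B3LYP-D3(BJ)/def2-SVP, 21.2 kcal/mol at B3LYP-D3(BJ)/6-31G(d), 23.1 kcal/mol at M06-2X/6-31G(d), 29.8 kcal/mol at ωB97X-D/def2-TZVP and 29.7 kcal/mol at ωB97M-V/def2-TZVP.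

Taking the geometry's own method as the reference, going from B3LYP-D3(BJ)/def2-SVP to B3LYP-D3(BJ)/6-31G(d)//B3LYP-D3(BJ)/def2-SVP, in electronic energy in the gas phase, raises the barrier, counted from the reactant at its lowest located minimum, by 4.2 kcal/mol. On the same reference, going from B3LYP-D3(BJ)/def2-SVP to M06-2X/6-31G(d)//B3LYP-D3(BJ)/def2-SVP, in electronic energy in the gas phase, raises the barrier, counted from the reactant at its lowest located minimum, by 6.1 kcal/mol. And going from B3LYP-D3(BJ)/def2-SVP to ωB97X-D/def2-TZVP//B3LYP-D3(BJ)/def2-SVP, in electronic energy in the gas phase, raises the barrier, counted from the reactant at its lowest located minimum, by 12.8 kcal/mol.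

That leaves the question of where the step ends up.

The step has a -4.0 kcal/mol reaction energy at B3LYP-D3(BJ)/def2-SVP in the gas phase, in electronic energy, between the minima at the two ends of the path.

It also has a 5.8 kcal/mol reaction energy at ωB97M-V/def2-TZVP//B3LYP-D3(BJ)/def2-SVP in the gas phase, in electronic energy, between the minima at the two ends of the path.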